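Before we talk about any energy, read the drawing with me: `CCC[NH2+:5][BH3-:8].COC[N:7]=[CH2:9]>>CCC[NH:5][BH2:8].COC[NH:7][CH3:9]`. What sits on the reacting atoms? On the left, N5 carries a propyl group and H5, and it is joined to B8, which carries H8. As drawn, N5 has a formal plus charge and B8 a formal minus charge. In the partner molecule, N7 carries a methoxymethyl group and is double-bonded to C9, a methylene end.

Now follow the hydrogens. H5-N5 breaks and H5-N7 forms. B8-H8 breaks and H8-C9 forms. C9-N7 drops to a single bond. As drawn, from left to right, this step is a transfer of two hydrogens from an amine borane to an imine.

So how high is the pass between these two sides? And does one saddle point carry one number, or several? Let us fix our ground: unless something else is named, barriers are counted from the separated molecules and given in electronic energy, in the gas phase, at ωB97M-V/def2-TZVP//B3LYP-D3(BJ)/def2-SVP. On that ground, the calculation has an 11.1 kcal/mol barrier above the separated molecules, in electronic energy at ωB97M-V/def2-TZVP//B3LYP-D3(BJ)/def2-SVP in the gas phase.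

Now walk through the kinds of energy. Bring in the zero-point term, and you have a 9.9 kcal/mol barrier above the separated molecules, in electronic energy with zero-point energy at ωB97M-V/def2-TZVP//B3LYP-D3(BJ)/def2-SVP in the gas phase. The enthalpy of activation is the difference in enthalpy between the transition state and the starting molecules. For this step, you get a 9.1 kcal/mol barrier above the separated molecules, in enthalpy at ωB97M-V/def2-TZVP//B3LYP-D3(BJ)/def2-SVP in the gas phase.

What happens at free energy? The harmonic treatment yields a 22.5 kcal/mol barrier above the separated molecules, in free energy (harmonic, 1 atm) at ωB97M-V/def2-TZVP//B3LYP-D3(BJ)/def2-SVP in the gas phase. Treat the low modes differently, and you read a 23.4 kcal/mol barrier above the separated molecules, in free energy (low modes after Grimme, 1 atm) at ωB97M-V/def2-TZVP//B3LYP-D3(BJ)/def2-SVP in the gas phase. Then comes the standard state, where the harmonic treatment yields a 20.6 kcal/mol barrier above the separated molecules, in free energy (harmonic, 1 M) at ωB97M-V/def2-TZVP//B3LYP-D3(BJ)/def2-SVP in the gas phase. Our last entry for the kinds of energy is a 21.5 kcal/mol barrier above the separated molecules, in free energy (low modes after Grimme, 1 M) at ωB97M-V/def2-TZVP//B3LYP-D3(BJ)/def2-SVP in the gas phase.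

Next, keep the geometries and vary the level of theory. One set of structures, the saddle point and the minima on both sides as optimised at B3LYP-D3(BJ)/def2-SVP, gives a barrier in electronic energy above the separated molecules in the gas phase of 2.1 kcal/mol at B3LYP-D3(BJ)/def2-SVP, 6.9 kcal/mol at M06-2X/6-31G(d), 4.1 kcal/mol at ωB97X-D/def2-SVP, 9.2 kcal/mol at ωB97X-D/def2-TZVP and 11.1 kcal/mol at ωB97M-V/def2-TZVP. How far does each one stand from the level of the geometry itself? Take them in turn. From B3LYP-D3(BJ)/def2-SVP to M06-2X/6-31G(d)//B3LYP-D3(BJ)/def2-SVP the barrier, counted from the separated molecules, rises by 4.8 kcal/mol; both barriers are in electronic energy in the gas phase. Then, from B3LYP-D3(BJ)/def2-SVP to ωB97X-D/def2-SVP//B3LYP-D3(BJ)/def2-SVP the barrier, counted from the separated molecules, rises by 2.0 kcal/mol; both barriers are in electronic energy in the gas phase. And then, from B3LYP-D3(BJ)/def2-SVP to ωB97X-D/def2-TZVP//B3LYP-D3(BJ)/def2-SVP the barrier, counted from the separated molecules, rises by 7.1 kcal/mol; both barriers are in electronic energy in the gas phase.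

What about a continuum around the molecules? Take one solvent: the barrier, counted from the separated molecules, rises by 5.3 kcal/mol on the way from the gas phase into a conductor-like polarizable continuum model of toluene, at B3LYP-D3(BJ)/def2-SVP, in electronic energy. Beside it, the barrier, counted from the separated molecules, rises by 4.4 kcal/mol on the way from the gas phase into the SMD (solvation model based on density) continuum model of toluene, at B3LYP-D3(BJ)/def2-SVP, in electronic energy. Now the other solvent: the barrier, counted from the separated molecules, rises by 9.5 kcal/mol on the way from the gas phase into a conductor-like polarizable continuum model of acetonitrile, at B3LYP-D3(BJ)/def2-SVP, in electronic energy. And beside that, the barrier, counted from the separated molecules, rises by 9.6 kcal/mol on the way from the gas phase into the SMD (solvation model based on density) continuum model of acetonitrile, at B3LYP-D3(BJ)/def2-SVP, in electronic energy.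

Where does the step lead? The path has a -28.0 kcal/mol reaction energy between the minima at the two ends of the path, in electronic energy at B3LYP-D3(BJ)/def2-SVP in the gas phase. The step shows a -27.5 kcal/mol reaction energy between the minima at the two ends of the path, in electronic energy at ωB97M-V/def2-TZVP//B3LYP-D3(BJ)/def2-SVP in the gas phase.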